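The forecaster could see the two drawn structures, the bonds that change, the level of theory and the medium; it could see no energy, no length and no bond order. The reactant `C=[C:7]1[CH-:9][C@H:5](C)[N+:8]1(N)N` is a ring of four atoms in which N8 carries a formal positive charge and two amino groups, while C9, the ring carbon between C7 and C5, carries a formal negative charge. C5 bears a methyl group, and C7 bears a methylene group outside the ring. In the product `C=[C:7](/[CH:9]=[CH:5]\C)[N:8](N)N` the ring is open: N8-C5 breaks, C9-C5 rises to a double bond, and both formal charges are gone.

The forecaster pictured the lone pair on C9 pushing toward C5 while the electrons of the breaking bond would collapse onto N8. The forecaster reasoned that a positively charged nitrogen next but one to a carbanion should be an excellent leaving group. It reasoned that cancelling two opposite charges should pull the step strongly toward the product. Opening the small ring was expected to add to that pull, and the open-chain diene with its amine nitrogen was expected to be stabilized by conjugation. In the forecaster's view the two amino groups on N8 should weaken the bond to C5 further. The forecaster concluded that the barrier should be very small. It expected a transition state lying early on the path, with the breaking bond stretched only somewhat beyond a reactant length that it assumed to be long already.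

The geometry comes next. The calculation gives an N8-C5 distance of 1.57 Å at the reactant end of the path and an N8-C5 distance of 1.91 Å at the transition state. The saddle point has a single imaginary frequency of 534i cm-1, and along the path the bonds change in one stage. How far the electrons have moved is a matter of bond orders and charges; by bond order is meant the Wiberg bond order in the IAO basis, by charge the IAO charge, at B3LYP-D3(BJ)/def2-SVP. The calculation gives a bond order of 0.53 for N8-C5 at the transition state and a bond order of 1.23 for C9-C5, next to a bond order of 1.33 for C7-C9. As a measure of progress, N8-C5 has covered 38% of the way to its product bond order. For the nitrogen the calculation gives 0.21 e on N8 at the reactant end of the path and 0.11 e on N8 at the transition state.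

The energies need a convention: the level is ωB97M-V/def2-TZVP//B3LYP-D3(BJ)/def2-SVP in the gas phase and the energies are given in electronic energy, unless something else is named; a barrier is counted from the minimum at the reactant end of the path. For the climb the calculation gives a 13.4 kcal/mol barrier in electronic energy above the minimum at the reactant end of the path at ωB97M-V/def2-TZVP//B3LYP-D3(BJ)/def2-SVP in the gas phase. For the whole step it gives a reaction energy of -49.5 kcal/mol in electronic energy between the minima at the two ends of the path at ωB97M-V/def2-TZVP//B3LYP-D3(BJ)/def2-SVP in the gas phase.

The guesses can now be taken one at a time. On the length of the breaking bond, the blind forecast of 1.95 Å for N8-C5 at the transition state came out 0.04 Å too long, which counts as a hit. On the place of the saddle point along the path, the blind forecast that the transition state would be early holds: this is an early transition state. On the height of the climb, the blind forecast of 7.0 kcal/mol for the barrier in electronic energy above the minimum at the reactant end of the path at ωB97M-V/def2-TZVP//B3LYP-D3(BJ)/def2-SVP in the gas phase came out 6.4 kcal/mol too low.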